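`C/[CH:9]=[C:8](/C)[CH:5]=[O:7]`

Which ring of atoms do you watch in this step? At the saddle point the reacting atoms C5, O7, C8 and C9 form a ring of four. Here is the step as drawn: `C/[CH:9]=[C:8](/C)[CH:5]=[O:7]>>C[CH:9]1[CH:5]2[O:7][C:8]21C`. The class of this step gathers steps that start from one molecule, drawn from a public data set and recomputed at one level, in each of which, as here, a carbon-carbon bond forms, a carbon-oxygen bond forms, a carbon-carbon double bond becomes a single bond and a carbon-oxygen double bond becomes a single bond. Membership goes by the changing bonds and by which of them share an atom, not by what else the molecule bears; the largest member has 9 non-hydrogen atoms.

What is the reactant? It is a small open-chain unsaturated aldehyde. C5 is the aldehyde carbon, carrying one hydrogen and a double bond to O7. A single bond joins C5 to C8, and C8 carries a methyl group and a double bond to C9. C9 carries a methyl group and one hydrogen, and the two methyl groups are drawn trans across the C8-C9 double bond.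

Which bonds change? C5-C9 forms, and C8-O7 forms. C8-C9 drops to a single bond, and C5-O7 drops to a single bond. What is new in the product? It holds two three-membered rings that share C5 and C8, one closed by O7 and the other by C9. O7 now bears two single bonds, while C5, C8 and C9 each bear four single bonds, with one hydrogen on C5, one methyl group on C8, and one hydrogen and one methyl group on C9.

In this class one molecule passes through the saddle point; its barriers here are measured from the minimum at the reactant end of the path, at B3LYP-D3(BJ)/def2-SVP, gas phase, on that level's own geometries and harmonic frequencies. Vibrations keep half a quantum each even at absolute zero: the zero-point energy; its change on the way to the saddle point goes into the barrier. A correction of -2.4 kcal/mol leads from this step's barrier of 92.6 kcal/mol in electronic energy to 90.2 kcal/mol with zero-point energy. Counted over 107 of the class's steps, the correction has a median of -1.6 kcal/mol; the middle four fifths reach from -2.5 kcal/mol to -1.0 kcal/mol; the step told here lies inside that range. A margin of 0.9 kcal/mol around the electronic barrier less 1.6 kcal/mol took in at least four in five of these steps: keep it for a further step. 92.6 kcal/mol less 1.6 kcal/mol leaves 91.0 kcal/mol; computed: 90.2 kcal/mol; the gap, 0.8 kcal/mol, lies inside the margin.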